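`[H]/N=[C:7](/N)[NH:8][N:2]=[CH2:4]`

Three nitrogens sit on C7 in the reactant: an imine nitrogen carrying one hydrogen, an amino group, and N8, and right beside N8 stands N2, one end of a double bond to the methylene carbon C4. The reaction as drawn is `[H]/N=[C:7](/N)[NH:8][N:2]=[CH2:4]>>[H]/N=[C:7](/N)[N+:2](=[CH2:4])[NH-:8]`. A class here gathers steps in which the same bonds change; in this step a carbon-nitrogen bond forms and a carbon-nitrogen bond breaks; its fellow members are steps that start from one molecule, from two public data sets, recomputed here. In the steps of one class the same bonds change and the same ones share an atom; the members have at most 9 non-hydrogen atoms. The reactant is an open chain with no formal charges, running C7, N8, N2, C4. In it, N8 has two non-hydrogen neighbours, C7 and N2, and carries one hydrogen; N2 has two neighbours, N8 and C4, and carries no hydrogen. C7 is the atom shared by the two bonds that change, and the two nitrogens involved are bonded to each other. The bond N8-C7 breaks. C7-N2 forms in the same step. The product is an isomer of the reactant and carries two formal charges. N2 now has three neighbours, C7, N8 and C4, and bears the positive charge. N8 has N2 as its one non-hydrogen neighbour and bears the negative charge along with its hydrogen. Both barriers count from the minimum at the reactant end of the path, at B3LYP-D3(BJ)/def2-SVP in the gas phase, with geometries and harmonic frequencies of that level; in this class one molecule passes through the saddle point. The zero-point energy is the vibrational energy left at absolute zero; the saddle point's share less the starting point's is added to the electronic barrier. This step's barrier: 72.8 kcal/mol in electronic energy, 69.6 kcal/mol with zero-point energy; the correction is -3.2 kcal/mol. 49 of this class's steps give a median correction of -2.2 kcal/mol; their middle four fifths span -3.1 kcal/mol to -1.4 kcal/mol; the step told here lies under that range. Taking 2.2 kcal/mol off the electronic barrier of each of these steps gave the one with zero-point energy to within 0.9 kcal/mol in at least four cases in five: the margin to keep. On this step the rule predicts 70.6 kcal/mol, the calculation finds 69.6 kcal/mol, 1.0 kcal/mol away, outside the margin.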